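The bonds that have to be made and broken can be read from `CC(C)(C)[C@:7]1([N+:6](=[O:9])[O-:5])CCC[CH2:8]1>>CC(C)(C)[C:7]1=[CH:8]CCC1.[N:6](=[O:9])[OH:5]`. H8-O5 forms. H8-C8 breaks, and C7-N6 breaks. The step drawn here, read from left to right, is a five-centre loss of nitrous acid from a nitroalkane. The left side is one molecule, `CC(C)(C)[C:7]1([N+:6](=[O:9])[O-:5])CCC[CH2:8]1`, a cyclopentane ring with two substituents on one ring carbon, C7: a tert-butyl group and a nitro group attached through N6. C7 bears no hydrogen. The nitro group is drawn with a positive formal charge on N6, a double bond from N6 to O9, and a single bond from N6 to O5, which carries the negative formal charge. C8 is a methylene carbon of the ring, bonded to C7, and H8 is one of its two hydrogens. The five centres are H8, C8, C7, N6 and O5. The right side holds two neutral molecules. One of them, `CC(C)(C)[C:7]1=[CH:8]CCC1`, is a cyclopentene with the tert-butyl group on C7; C8-C7 rises to a double bond, and C8 bears one hydrogen. The other, `[O:9]=[N:6][OH:5]`, is nitrous acid, in which N6 is joined to O9 and O5, and H8 passes from C8 to O5. Electronic energies in the gas phase are used throughout; by reaction energy is meant the difference between the separate, relaxed molecules of the two sides; the two levels differ in how the energy is computed, not in the structures: the geometries are those of B3LYP-D3(BJ)/def2-SVP. The reaction energy of this step is 23.9 kcal/mol at B3LYP-D3(BJ)/def2-SVP, 16.3 kcal/mol at B3LYP-D3(BJ)/def2-TZVP: the reaction energy shifts by -7.6 kcal/mol. For this class (66 counted steps), shifts run from -7.0 kcal/mol to -5.4 kcal/mol in eight cases of ten, with a median of -6.1 kcal/mol; this step, one of those counted, lies under that span. As to a further step of the class, take 6.1 kcal/mol off its reaction energy at B3LYP-D3(BJ)/def2-SVP to estimate the one at B3LYP-D3(BJ)/def2-TZVP, give or take 0.9 kcal/mol, that span's farthest reach from its median; what the margin covers is the shift's spread among the counted steps, not the error of either level. Worked on this step, 23.9 kcal/mol less 6.1 kcal/mol makes 17.8 kcal/mol; the calculation at B3LYP-D3(BJ)/def2-TZVP has 16.3 kcal/mol; the difference, 1.5 kcal/mol, is outside the margin.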